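The bonds to be made and broken stand in `O=[S@@:7]1[O:5][CH2:2][CH:1]=[CH:3][C@@H:9]1c1ccc(C(F)(F)F)cc1>>O=[S:7]=[O:5].FC(F)(F)c1ccc(/[CH:9]=[CH:3]\[CH:1]=[CH2:2])cc1`. C9-S7 breaks, and so does C2-O5. C9-C3 rises to a double bond, C1-C2 rises to a double bond, C3-C1 drops to a single bond, and O5-S7 gains double-bond character. The step drawn here, read from left to right, is a retro-hetero-Diels-Alder loss of sulfur dioxide from a sultine to a diene.

Read from the structures, the reactant has S7 bonded to C9, to O5 and to a second oxygen. C9 carries the aryl ring with its trifluoromethyl group, and O5 links S7 to the methylene carbon C2. Once both drawn bonds are gone, the four carbons C9, C3, C1 and C2 form an open chain, with the aryl ring still on C9, and S7 leaves with its two oxygens.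

The saddle point of this step was found at B3LYP-D3(BJ)/def2-SVP, in gas phase, and there the reacting atoms form a ring of six atoms, with an exo shape. The minima on both sides were optimised at that level too. M06-2X/6-311+G(d,p) and ωB97X-D/6-311+G(d,p) enter as single points on those structures. Two questions are open for this one saddle point. How high is the barrier at each of the three levels, and what does each change of level do to it? The discussion gives no ranking of the levels.

Barriers are counted from the reactant at its lowest located minimum; unless something else is named they are given in electronic energy, in the gas phase, at B3LYP-D3(BJ)/def2-SVP. The shifts come first. Set against B3LYP-D3(BJ)/def2-SVP, M06-2X/6-311+G(d,p)//B3LYP-D3(BJ)/def2-SVP raises the barrier, counted from the reactant at its lowest located minimum, by 10.2 kcal/mol, both in electronic energy in the gas phase. The second single-point level is next in turn: set against B3LYP-D3(BJ)/def2-SVP, ωB97X-D/6-311+G(d,p)//B3LYP-D3(BJ)/def2-SVP raises the barrier, counted from the reactant at its lowest located minimum, by 8.4 kcal/mol, both in electronic energy in the gas phase.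

Now the barriers themselves, in the same order of levels. For the loss of sulfur dioxide from this sultine, keeping the structures of the saddle point and of the minima on both sides as B3LYP-D3(BJ)/def2-SVP gave them, the barrier in electronic energy above the reactant at its lowest located minimum in the gas phase is 22.5 kcal/mol at B3LYP-D3(BJ)/def2-SVP, 32.7 kcal/mol at M06-2X/6-311+G(d,p) and 30.9 kcal/mol at ωB97X-D/6-311+G(d,p).

A third question concerns the energy balance of the whole step: what separates the two sides at each level? For the sultine and its two fragments, the calculation puts the step at a reaction energy of 14.5 kcal/mol in electronic energy between the separate, relaxed molecules of the two sides at B3LYP-D3(BJ)/def2-SVP in the gas phase. Next comes a reaction energy of 17.8 kcal/mol in electronic energy between the separate, relaxed molecules of the two sides at M06-2X/6-311+G(d,p)//B3LYP-D3(BJ)/def2-SVP in the gas phase. The last entry for this step is a reaction energy of 11.6 kcal/mol in electronic energy between the separate, relaxed molecules of the two sides at ωB97X-D/6-311+G(d,p)//B3LYP-D3(BJ)/def2-SVP in the gas phase.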